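The question is how high the barrier of the step `CC/[CH:6]=[CH:9]/[C:3](C)=[CH2:4].O=C[CH:7]=[CH2:8]>>CC[C@@H:6]1[CH:9]=[C:3](C)[CH2:4][CH2:8][C@@H:7]1C=O` stands, and in which energy and from which zero that height is counted.

In the first molecule C6 carries an ethyl group, C3 carries a methyl group and C4 is a methylene end. In the second molecule C7 carries the formyl group and C8 is a methylene end. The bonds C4-C8 and C6-C7 form and close a ring of six atoms; C3-C9 rises to a double bond, and C4-C3, C9-C6 and C8-C7 each drop to a single bond. As drawn, from left to right, this step is a Diels-Alder reaction. The calculated transition state is endo, with the formyl group s-cis to the reacting C8-C7 double bond.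

The forecaster reasoned that the formyl group pulls electron density out of the reacting double bond and that the methyl and ethyl groups push density into the diene. The forecaster judged the pair well matched, so the barrier should be eased by that match. The forecaster expected part of that gain to be lost at the forming C6-C7 bond between the two substituted carbons. The forecaster reasoned that trading two pi bonds for two sigma bonds would make the step strongly downhill. The ring alkene with its added substituents should help slightly, and the adjacent ethyl and formyl groups should cost slightly.

The level is ωB97M-V/def2-TZVP//B3LYP-D3(BJ)/def2-SVP in the gas phase, the energies are given in electronic energy and a barrier is counted from the separated molecules, unless something else is named. The calculation gives a barrier that comes to 15.0 kcal/mol in electronic energy above the separated molecules at ωB97M-V/def2-TZVP//B3LYP-D3(BJ)/def2-SVP in the gas phase. The blind forecast of 17.5 kcal/mol for the barrier in electronic energy above the separated molecules at ωB97M-V/def2-TZVP//B3LYP-D3(BJ)/def2-SVP in the gas phase came out 2.5 kcal/mol too high.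

Zero-point energy comes next, with a barrier that comes to 16.7 kcal/mol in electronic energy with zero-point energy above the separated molecules at ωB97M-V/def2-TZVP//B3LYP-D3(BJ)/def2-SVP in the gas phase. The enthalpy of activation is the heat content of the saddle point minus that of the starting point: electronic energy plus zero-point energy plus the thermal energy of vibration, rotation and translation, with the pressure-volume term. Enthalpy places the step at a barrier that comes to 16.0 kcal/mol in enthalpy above the separated molecules at ωB97M-V/def2-TZVP//B3LYP-D3(BJ)/def2-SVP in the gas phase. Harmonic free energy brings a barrier that comes to 29.3 kcal/mol in free energy (harmonic, 1 atm) above the separated molecules at ωB97M-V/def2-TZVP//B3LYP-D3(BJ)/def2-SVP in the gas phase. The treatment of the low modes after Grimme yields a barrier that comes to 29.8 kcal/mol in free energy (low modes after Grimme, 1 atm) above the separated molecules at ωB97M-V/def2-TZVP//B3LYP-D3(BJ)/def2-SVP in the gas phase. The change of standard state then leads to a barrier that comes to 27.4 kcal/mol in free energy (harmonic, 1 M) above the separated molecules at ωB97M-V/def2-TZVP//B3LYP-D3(BJ)/def2-SVP in the gas phase, and with the low modes after Grimme to a barrier that comes to 27.9 kcal/mol in free energy (low modes after Grimme, 1 M) above the separated molecules at ωB97M-V/def2-TZVP//B3LYP-D3(BJ)/def2-SVP in the gas phase.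

The same saddle point admits a second count, which yields a barrier that comes to 15.0 kcal/mol in electronic energy above the complex of the two partners at ωB97M-V/def2-TZVP//B3LYP-D3(BJ)/def2-SVP in the gas phase. In free energy it yields a barrier that comes to 19.1 kcal/mol in free energy (harmonic, 1 M) above the complex of the two partners at ωB97M-V/def2-TZVP//B3LYP-D3(BJ)/def2-SVP in the gas phase. Counted from the complex of the two partners the barrier in electronic energy at B3LYP-D3(BJ)/def2-SVP in the gas phase is 2.2 kcal/mol higher than counted from the separated molecules. Keep basis-set superposition in mind: with a double-zeta basis, partners that sit close use each other's basis functions, so the complex and the saddle point both come out a few kcal/mol too low relative to the separated molecules.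

The step has a reaction energy of -38.7 kcal/mol in electronic energy between the minima at the two ends of the path at ωB97M-V/def2-TZVP//B3LYP-D3(BJ)/def2-SVP in the gas phase. The path shows a reaction energy of -35.5 kcal/mol in electronic energy between the minima at the two ends of the path at B3LYP-D3(BJ)/def2-SVP in the gas phase. The calculation also finds a reaction energy of -43.6 kcal/mol in electronic energy between the separate, relaxed molecules of the two sides at ωB97M-V/def2-TZVP//B3LYP-D3(BJ)/def2-SVP in the gas phase. The blind forecast of -36.0 kcal/mol for the reaction energy in electronic energy between the separate, relaxed molecules of the two sides at ωB97M-V/def2-TZVP//B3LYP-D3(BJ)/def2-SVP in the gas phase came out 7.6 kcal/mol too high.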